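Look at the groups on the reacting atoms in this drawing: `C=[C:4]=[O:1].CC[CH:3]=[C:2]=O>>C=[C:4]1[O:1][C:2](=O)[C@@H:3]1CC`. What sits on each of them? C4 is the middle carbon of the unsubstituted molecule: it carries O1 on one side and a methylene end on the other, with a double bond to each. C3 belongs to the other molecule: it carries an ethyl group and one hydrogen, and it has a double bond to C2. C2 is again a middle carbon, and its other double bond goes to an oxygen that bears no label. So you have two molecules of the same build, one plain and one with an ethyl group.

Now turn to the right-hand side of the drawing. That molecule holds a four-membered ring, with a methylene group outside the ring and a carbonyl group on it. Read the labels around the ring and you meet C4, O1, C2 and C3 in turn. C3 still bears its ethyl group, C4 still bears its methylene end, and the unlabelled oxygen stays on C2 as a carbonyl. What has to change, then? C3-C4 forms and C2-O1 forms, so two new bonds appear. C3-C2 drops to a single bond, and C4-O1 drops to a single bond as well.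

As drawn, from left to right, this step is a [2+2] cycloaddition of two ketenes to a 4-alkylidene beta-lactone (the diketene type).

What would you say from these structures alone? The forecaster reasoned from a nucleophile meeting an electrophile. It expected the central carbon C4 to be the electrophilic site and C3 to be the nucleophile, with the ethyl group making C3 richer in electrons. It reasoned that C2 and O1 would pair up only once the carbon framework had been brought together. The forecaster concluded that C3-C4 would change before C2-O1. The forecaster thought that the oxygen would swing in to close the ring with no real intermediate, so the path should run in one stage. The forecaster pictured one bond well along and the other just begun at the transition state, and it concluded that the transition state would be central. It also guessed a figure for the barrier above the complex of the two partners.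

Now follow the path itself, from the reactant end onward. Two conventions come in here. The level is B3LYP-D3(BJ)/def2-SVP in the gas phase and the energies are given in electronic energy, unless something else is named; a barrier is counted from the complex of the two partners. The charges are IAO charges and the bond orders are of Wiberg's kind, in the IAO basis.

Which atoms do you watch along the way? The two pairs that must end up bonded, C3 with C4 and C2 with O1. Here they are at the opening of the stretch: at 1% of the stretch of the path in which the bonds change the electronic energy at B3LYP-D3(BJ)/def2-SVP in the gas phase is 8.1 kcal/mol above the complex of the two partners, with C3-C4 at 2.43 Å (bond order 0.09), C2-O1 at 2.76 Å (0.02).

Next, go to the top of the climb. Where on the stretch does it lie? The transition state comes at 43% of the stretch of the path in which the bonds change. What do the two pairs of atoms show at that saddle? At 43% of the stretch of the path in which the bonds change the electronic energy at B3LYP-D3(BJ)/def2-SVP in the gas phase is 22.3 kcal/mol above the complex of the two partners, with C3-C4 at 1.73 Å (bond order 0.62), C2-O1 at 2.37 Å (0.14). Which of the two bonds has come further? C3-C4 is further along than C2-O1 at the transition state.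

How high is that top? The climb comes out as a 22.3 kcal/mol barrier in electronic energy above the complex of the two partners at B3LYP-D3(BJ)/def2-SVP in the gas phase. Beside it stands a 21.8 kcal/mol barrier in electronic energy above the complex of the two partners at ωB97M-V/def2-TZVP//B3LYP-D3(BJ)/def2-SVP in the gas phase. The blind forecast of 28.0 kcal/mol for the barrier in electronic energy above the complex of the two partners at B3LYP-D3(BJ)/def2-SVP in the gas phase lies 5.7 kcal/mol over the calculated value.

Now the place of the saddle on the path: the blind forecast that the transition state would be central does not hold: judged by how far the bond changes have come, the transition state is early.

Do the two bonds change together, or one after the other? C3-C4 reaches half of its change at 36% of the stretch of the path in which the bonds change, and C2-O1 reaches half of its change at 69% of that stretch. The blind forecast that C3-C4 would change before C2-O1 along the path holds: along the path C2-O1 lags behind C3-C4.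

And the shape of the whole path? The forecast that the path would run in one stage holds: along the path the bonds change in one stage.

Look at the same two pairs of atoms once more, at the close of the stretch. At 97% of the stretch of the path in which the bonds change the electronic energy at B3LYP-D3(BJ)/def2-SVP in the gas phase is 10.2 kcal/mol below the complex of the two partners, with C3-C4 at 1.51 Å (bond order 0.96), C2-O1 at 1.48 Å (0.88). The point at 97% of that stretch is not the path's end: its energy stands 15.9 kcal/mol above the minimum at the product end of the path. The calculation gives a -26.1 kcal/mol reaction energy in electronic energy between the minima at the two ends of the path at B3LYP-D3(BJ)/def2-SVP in the gas phase.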